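The step as drawn, with labels on the reacting atoms: `CC(=O)N(C)[C@@]1(C)C[C@@H:8]2[CH:5]=[CH:2][C@H:9]1[C:3](=O)[O:4]2>>O=[C:3]=[O:4].CC(=O)N(C)[C@@]1(C)C[CH:8]=[CH:5][CH:2]=[CH:9]1`. The step drawn here, read from left to right, is a retro-Diels-Alder loss of carbon dioxide from the bicyclic adduct of a 2-pyrone and an alkene.

Start with what sits on and around the reacting atoms. C9 carries one hydrogen and is bonded to C2, to the carbonyl carbon C3 and to a ring carbon with no hydrogen on it. That neighbouring carbon bears a methyl group and an amide nitrogen, and the nitrogen in turn carries a methyl group and an acetyl group. C8 carries one hydrogen and is bonded to C5, to the ring oxygen O4 and to a methylene group, which links it to the carbon with the amide. C2 and C5 each carry one hydrogen and share the carbon-carbon double bond of the reactant. C3 belongs to a ring ester: it holds a double-bonded oxygen with no label and a single bond to O4. So C8 and C9 are the bridgeheads, tied by three bridges of two atoms each: C5 and C2, O4 and C3, and the methylene carbon with the amide-bearing carbon.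

Two bonds break: C9-C3 and C8-O4. O4-C3 rises to a double bond, and the carbonyl oxygen stays on C3, so the ester bridge leaves as carbon dioxide, `O=C=O`. In the remaining carbon framework, C9-C2 rises to a double bond, C5-C8 rises to a double bond, and C2-C5 drops to a single bond. The other product, `CC(=O)N(C)[C@]1(C)[CH:9]=[CH:2][CH:5]=[CH:8]C1`, is a six-membered carbon ring with a pair of linked double bonds. C8 now bears its hydrogen and the methylene group, and C9 bears its hydrogen and the carbon with the methyl and amide groups.

B3LYP-D3(BJ)/def2-SVP, gas phase, for energies, geometries and harmonic frequencies alike; in this class one molecule passes through the saddle point, and both barriers count from the reactant at its lowest located minimum. Vibrations keep half a quantum each even at absolute zero: the zero-point energy; its change on the way to the saddle point goes into the barrier. This reaction's barrier: 30.7 kcal/mol in electronic energy, 28.0 kcal/mol with zero-point energy; the correction is -2.7 kcal/mol. 59 reactions of the class are counted: their median correction is -2.7 kcal/mol, and four of five run from -2.8 kcal/mol to -2.5 kcal/mol. Among these reactions a correction of -2.7 kcal/mol brought the electronic barrier to the one with zero-point energy, within a margin of 0.2 kcal/mol, in at least four cases in five. Here: 30.7 kcal/mol less 2.7 kcal/mol leaves 28.0 kcal/mol, against 28.0 kcal/mol computed: 0.0 kcal/mol apart, inside the margin.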